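`Cl[C:1]1=[C:7](C2OCCO2)[O:5][C:6](=[O:9])[C:2]1=[O:10]>>[O+:9]#[C-:6].Cl[C:1]([C:7](C1OCCO1)=[O:5])=[C:2]=[O:10]`

`CC(=O)c1ccc([C:7]2=[C:1](Cl)[C:2](=[O:10])[C:6](=[O:9])[O:5]2)cc1>>CC(=O)c1ccc([C:7]([C:1](Cl)=[C:2]=[O:10])=[O:5])cc1.[C-:6]#[O+:9]`

One class holds both reactions shown: taken from left to right as drawn, either one is a loss of carbon monoxide from a furan-2,3-dione to an alpha-oxoketene.

Same in both reactions: one molecule on the left-hand side, two on the right-hand side, and one shared core. The left-hand molecule is a five-membered ring with a chlorine on it. Going round that ring: C1, which carries the chlorine, double-bonded to C7, then O5, then C6 with its carbonyl oxygen O9, then C2 with its carbonyl oxygen O10, and back to C1. On the right-hand side stand carbon monoxide, made of C6 and O9, and an open-chain alpha-oxoketene, in which O5 is the ketone oxygen on C7 and C1 joins C7 to the ketene carbon C2. Two bonds break, O5-C6 and C6-C2, and none forms between atoms that were apart. O5-C7 rises to a double bond, C2-C1 rises to a double bond, and C1-C7 drops to a single bond. C6-O9 is drawn double in the ring and triple in carbon monoxide.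

The one group changed is the one on C7. The 1,3-dioxolan-2-yl member has a 1,3-dioxolan-2-yl ring there, bonded through the carbon between its two oxygens. The 4-acetylphenyl member has a benzene ring there, with its acetyl group para to the ring carbon bonded to C7. On both sides the group stands on C7, itself an atom whose bonds change, as an end of O5-C7 and of C1-C7. C7 is also next to O5, an end of the breaking O5-C6 bond.

Two reaction energies within 1.0 kcal/mol of each other are too close to call; otherwise the more negative one is named as the lower; only the level changes; the reaction energies stay electronic and in the gas phase; right-hand side less left-hand side, taken between the separate, relaxed molecules of the two sides: that is either member's reaction energy; the same structures, those optimised at B3LYP-D3(BJ)/def2-SVP, are used at both levels.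

The reaction energies at M06-2X/def2-TZVP are 15.1 kcal/mol (the 1,3-dioxolan-2-yl member) and 21.5 kcal/mol (the 4-acetylphenyl member); the two differ by 6.4 kcal/mol, with the 1,3-dioxolan-2-yl member the lower.

The 1,3-dioxolan-2-yl member has a reaction energy of 14.4 kcal/mol at ωB97M-V/def2-TZVP, the 4-acetylphenyl member one of 20.1 kcal/mol: a difference of 5.7 kcal/mol, and the 1,3-dioxolan-2-yl member lies lower.

Run the 4-acetylphenyl member's reaction forwards and the 1,3-dioxolan-2-yl member's backwards, on paper: the energy of that exchange is the 4-acetylphenyl member's reaction energy less the 1,3-dioxolan-2-yl member's.

As the level changes, the 1,3-dioxolan-2-yl member's reaction energy shifts by -0.7 kcal/mol, the 4-acetylphenyl member's by -1.4 kcal/mol; with its sign, the difference is +6.4 kcal/mol before and +5.7 kcal/mol after the change, 0.7 kcal/mol apart.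

In this class, where 345 pairs of 238 reactions are counted, by size, reaction energies shift by 0.6 kcal/mol in the median and differences change by 0.2 kcal/mol; eight in ten differences change by no more than 0.7 kcal/mol; for the 197 pairs that can be ranked at M06-2X/def2-TZVP, the ranking at ωB97M-V/def2-TZVP is the same in 184, reversed in none and too close to call in 13; that count includes this pair.

For a pair of the class that was not counted, take the difference as it stands at M06-2X/def2-TZVP and use that value at ωB97M-V/def2-TZVP: eight pairs out of ten stay within 0.7 kcal/mol; the lower member stays the lower in 184 of 197 pairs that can be ranked; for a single reaction energy the median shift is 0.6 kcal/mol, two times the difference's 0.2 kcal/mol or more; whether either level is right in itself, these counts do not say.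

For this pair the rule is off by 0.7 kcal/mol, a miss within the 0.7 kcal/mol that covers eight pairs in ten; the ranking is the same both times: the 1,3-dioxolan-2-yl member lies lower at M06-2X/def2-TZVP and at ωB97M-V/def2-TZVP.

How often such an estimate holds was counted on some computed cases of the class; for further cases it may hold less often.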